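Which groups sit on the atoms that react? The reaction is drawn as `C[S:4]CC1CC1.C1CC1[CH2:7][Cl:3]>>C[S@+:4](CC1CC1)[CH2:7]C1CC1.[Cl-:3]`. S4 bears a methyl group and a cyclopropylmethyl group. C7 is a primary carbon that bears Cl3 and a cyclopropyl ring. On the right, S4 bears three carbon groups and a positive formal charge, and Cl3 stands alone as chloride. The S4-C7 bond forms and the C7-Cl3 bond breaks. The step drawn here, read from left to right, is a bimolecular alkylation of a sulfide by an alkyl halide to a sulfonium salt.

What can the structures alone suggest about the height of the barrier? The forecaster pictured a lone pair of S4 attacking C7 opposite Cl3. It reasoned that a primary carbon should be reasonably open to that attack. The forecaster expected the cyclopropyl ring on C7 to lower the barrier against a plain primary chloride. It judged the sulfide a good, soft nucleophile despite its two groups. The forecaster thought chloride an acceptable but unremarkable leaving group. From these points it inferred a figure for the barrier.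

And the energy of the products? The forecaster reasoned that two neutral molecules become two separated ions. It expected the surrounding medium to stabilise both ions considerably. The forecaster still argued that a weaker bond to a cationic centre would replace the carbon-chlorine bond. It concluded that the reaction should run uphill.

Before any number can test this, what exactly does the word barrier mean here? The level is ωB97M-V/def2-TZVP//B3LYP-D3(BJ)/ma-def2-SVP (with p functions on hydrogen) in a conductor-like polarizable continuum model of acetonitrile and the energies are given in electronic energy, unless something else is named; a barrier is counted from the separated molecules; the geometries were optimised in that medium too. The calculation arrives at a barrier of 19.5 kcal/mol in electronic energy above the separated molecules at ωB97M-V/def2-TZVP//B3LYP-D3(BJ)/ma-def2-SVP (with p functions on hydrogen) in a conductor-like polarizable continuum model of acetonitrile. The blind forecast of 26.0 kcal/mol for the barrier in electronic energy above the separated molecules at ωB97M-V/def2-TZVP//B3LYP-D3(BJ)/ma-def2-SVP (with p functions on hydrogen) in a conductor-like polarizable continuum model of acetonitrile lies 6.5 kcal/mol over the calculated value.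

Does that figure depend on the level? Keeping the structures of the saddle point and of the minima on both sides as B3LYP-D3(BJ)/ma-def2-SVP (with p functions on hydrogen) gave them, the barrier in electronic energy above the separated molecules in a conductor-like polarizable continuum model of acetonitrile is 9.7 kcal/mol at B3LYP-D3(BJ)/ma-def2-SVP (with p functions on hydrogen), 12.5 kcal/mol at B3LYP-D3(BJ)/def2-TZVP, 20.4 kcal/mol at M06-2X/def2-TZVP, 17.2 kcal/mol at PBE0-D3(BJ)/def2-TZVP and 19.5 kcal/mol at ωB97M-V/def2-TZVP.

What, then, does the surrounding medium contribute? Going from the gas phase to a conductor-like polarizable continuum model of dichloromethane at B3LYP-D3(BJ)/ma-def2-SVP (with p functions on hydrogen), both on the geometries optimised in a conductor-like polarizable continuum model of acetonitrile, in electronic energy, lowers the barrier, counted from the separated molecules, by 10.7 kcal/mol. Next, going from the gas phase to a conductor-like polarizable continuum model of acetonitrile at B3LYP-D3(BJ)/ma-def2-SVP (with p functions on hydrogen), both on the geometries optimised in a conductor-like polarizable continuum model of acetonitrile, in electronic energy, lowers the barrier, counted from the separated molecules, by 12.1 kcal/mol. Finally, going from the gas phase to a conductor-like polarizable continuum model of water at B3LYP-D3(BJ)/ma-def2-SVP (with p functions on hydrogen), both on the geometries optimised in a conductor-like polarizable continuum model of acetonitrile, in electronic energy, lowers the barrier, counted from the separated molecules, by 12.3 kcal/mol.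

Where does the step lead? The step ends with a reaction energy in electronic energy between the minima at the two ends of the path at ωB97M-V/def2-TZVP//B3LYP-D3(BJ)/ma-def2-SVP (with p functions on hydrogen) in a conductor-like polarizable continuum model of acetonitrile that comes to -7.0 kcal/mol. The calculation also has a reaction energy in electronic energy between the minima at the two ends of the path at B3LYP-D3(BJ)/ma-def2-SVP (with p functions on hydrogen) in a conductor-like polarizable continuum model of acetonitrile that comes to -10.6 kcal/mol. Last comes a reaction energy in electronic energy between the separate, relaxed molecules of the two sides at ωB97M-V/def2-TZVP//B3LYP-D3(BJ)/ma-def2-SVP (with p functions on hydrogen) in a conductor-like polarizable continuum model of acetonitrile that comes to -2.1 kcal/mol. The blind forecast of 6.0 kcal/mol for the reaction energy in electronic energy between the separate, relaxed molecules of the two sides at ωB97M-V/def2-TZVP//B3LYP-D3(BJ)/ma-def2-SVP (with p functions on hydrogen) in a conductor-like polarizable continuum model of acetonitrile lies 8.1 kcal/mol over the calculated value.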